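Start with what the drawings settle before any calculation. One partner, `CC(C)[C:4]#[N+:9][O-:6]`, has an isopropyl group on C4, with N9 next to C4 and O6 at the end of the chain. The other partner, `C[C:1]#[C:3]CO`, has a triple bond between C1 and C3, a methyl group on C1 and a hydroxymethyl group on C3. Neither alkyne carbon bears a hydrogen, and each bears a saturated group.

What has to be known first is what can differ, given that the partners are the same. Only the orientation can. The first way of joining them is `CC(C)[C:4]#[N+:9][O-:6].C[C:1]#[C:3]CO>>CC(C)[c:4]1[n:9][o:6][c:3](CO)[c:1]1C`, in which C4-C1 forms and O6-C3 forms. The second way is `CC(C)[C:4]#[N+:9][O-:6].C[C:1]#[C:3]CO>>CC(C)[c:4]1[n:9][o:6][c:1](C)[c:3]1CO`, in which C4-C3 forms and O6-C1 forms. Each product has a five-membered ring. In the first, the ring carbon with the isopropyl group is bonded to the carbon with the methyl group. In the second, it is bonded to the carbon with the hydroxymethyl group.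

What could anyone forecast from these drawings alone? The forecaster reasoned that C4 was the electrophilic end of the dipole and O6 the small, nucleophilic end. It reasoned that the hydroxymethyl group would pull electron density from C3 and that C1 would be the natural partner for C4. The forecaster thought that the isopropyl group would sit more easily beside the methyl group than beside the hydroxymethyl group. The forecaster pictured the hydroxyl reaching O6 on path 1 and expected that contact to help that transition state. It reasoned that the hydroxyl on path 2 would find no comparable partner nearby. The forecaster argued that both groups were saturated and that the gap between the barriers should stay limited. The forecaster expected that these effects would reinforce one another and that path 1 would have the lower barrier.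

Unless something else is named, an energy here is an electronic energy at ωB97M-V/def2-TZVP on geometries from B3LYP-D3(BJ)/def2-SVP in the gas phase and a barrier is counted from the separated molecules. On the order of the two barriers, the blind forecast that path 1 would have the lower barrier holds: the barrier in electronic energy above the separated molecules at ωB97M-V/def2-TZVP//B3LYP-D3(BJ)/def2-SVP in the gas phase on path 1, 13.7 kcal/mol, is lower than that on path 2, 15.1 kcal/mol. The blind forecast of 2.0 kcal/mol for the gap by which path 1 would lie below the other, both barriers taken in electronic energy above the separated molecules at ωB97M-V/def2-TZVP//B3LYP-D3(BJ)/def2-SVP in the gas phase, came out 0.6 kcal/mol too large, which counts as a hit.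

What separates the two saddle points in the calculation? The barrier in electronic energy above the separated molecules at ωB97M-V/def2-TZVP//B3LYP-D3(BJ)/def2-SVP in the gas phase of path 2 lies 1.4 kcal/mol above that of path 1. Is that enough to name a ranking among the paths examined? Path 1 is favoured over path 2, of the paths computed.

A barrier is one number for each path, and it says nothing about the structure at the top. So the next thing to ask is how far the new bonds have come. At each saddle point the reacting atoms form a ring of five atoms. By bond order is meant the Wiberg bond order in the IAO basis, by charge the IAO charge, at B3LYP-D3(BJ)/def2-SVP. C4-C1 stands at 23% of its change in bond order at the transition state of path 1, and O6-C3 stands at 16% of its change in bond order. Across the fork, C4-C3 stands at 21% of its change in bond order at the transition state of path 2, and O6-C1 stands at 17% of its change in bond order. Where do these saddle points stand along their paths? The transition state is early in both paths.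

Do the two saddle points differ in where the charge sits? For the terminal oxygen, the charge on O6 at the transition state of path 1, -0.36 e, is more negative than that at the transition state of path 2, -0.33 e. For the carbon of the dipole, the calculation has C4 with a charge of 0.04 e at the transition state of path 1 and C4 with a charge of 0.02 e at the transition state of path 2. The alkyne carbons of the first orientation show C1 with a charge of -0.08 e at the transition state of path 1 and C3 with a charge of -0.02 e. Those of the second show C3 with a charge of -0.13 e at the transition state of path 2 and C1 with a charge of 0.00 e.

What about the two products themselves, `Cc1c(C(C)C)noc1CO` and `Cc1onc(C(C)C)c1CO`? The reaction energy in electronic energy between the separate, relaxed molecules of the two sides at ωB97M-V/def2-TZVP//B3LYP-D3(BJ)/def2-SVP in the gas phase on path 1, -82.3 kcal/mol, is higher than that on path 2, -84.7 kcal/mol.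

One question remains for a sceptic: what do the barriers look like with the method that supplied the geometries? The barrier in electronic energy above the separated molecules at B3LYP-D3(BJ)/def2-SVP in the gas phase on path 2, 10.6 kcal/mol, is higher than that on path 1, 8.2 kcal/mol.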